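`CC(C)/[N:4]=[CH:1]/[O:6][C:8](C)=O>>CC(C)[N:4]([C:8](C)=O)[CH:1]=[O:6]`

`C[C:8](=O)[O:6]/[CH:1]=[N:4]/C1CC1>>C[C:8](=O)[N:4](C1CC1)[CH:1]=[O:6]`

Read from left to right, both reactions drawn here are of one class: each is a Mumm rearrangement.

Both reactions start from the same framework: an acetyl group whose carbonyl carbon C8 is bonded through O6 to C1, a carbon that bears one hydrogen and a double bond to N4. The acetyl group passes from O6 to N4: the bond N4-C8 forms and the bond O6-C8 breaks. C1-N4 drops to a single bond, and C1-O6 rises to a double bond. The one group that is changed sits directly on N4, an atom that gains a bond. In the isopropyl member this group is a branched three-carbon chain, bonded to N4 through its central carbon; in the cyclopropyl member it is a three-membered ring, bonded to N4 through one ring carbon. Each product is an imide, in which N4 carries the acetyl group, the formyl group made of C1 and O6, and the isopropyl or cyclopropyl group.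

A barrier means, for both members, the height above the reactant at its lowest located minimum; no structure is optimised anew for either level: the geometries are those of B3LYP-D3(BJ)/def2-SVP; two barriers that lie 1.0 kcal/mol or less apart count as too close to call; electronic energy and the gas phase apply to every barrier here. At B3LYP-D3(BJ)/def2-SVP the barrier is 23.5 kcal/mol for the isopropyl member and 21.6 kcal/mol for the cyclopropyl member: the two lie 1.9 kcal/mol apart, and the cyclopropyl member has the lower barrier. At B3LYP-D3(BJ)/def2-TZVP, the isopropyl member has a barrier of 23.2 kcal/mol and the cyclopropyl member one of 21.0 kcal/mol; the gap is 2.2 kcal/mol, and the lower barrier is the cyclopropyl member's. Going from B3LYP-D3(BJ)/def2-SVP to B3LYP-D3(BJ)/def2-TZVP, the barrier of the isopropyl member moves by -0.3 kcal/mol, that of the cyclopropyl member by -0.6 kcal/mol: the gap (the cyclopropyl member's barrier less the isopropyl member's) goes from -1.9 kcal/mol to -2.2 kcal/mol and so moves by 0.3 kcal/mol. Across 136 counted pairs of 109 reactions in this class, barriers move by 0.5 kcal/mol in the median, gaps by 0.2 kcal/mol, each taken without its sign; in eight of ten pairs the gap moves by 0.4 kcal/mol at most; where the gap is called at B3LYP-D3(BJ)/def2-SVP, in 70 pairs, the order holds at B3LYP-D3(BJ)/def2-TZVP in 67, turns in none and is too close to call in 3; this pair is one of those counted. When a further pair of the class is taken up, the gap at B3LYP-D3(BJ)/def2-TZVP is usually found within 0.4 kcal/mol of the gap at B3LYP-D3(BJ)/def2-SVP; a barrier by itself moves by 0.5 kcal/mol in the median, at least twice as far as a gap (0.2 kcal/mol); none of these numbers says how accurate either level is. For this pair the gap's move is 0.3 kcal/mol: within the 0.4 kcal/mol that covers eight cases of ten; the pair's order holds: the cyclopropyl member has the lower barrier at B3LYP-D3(BJ)/def2-SVP and at B3LYP-D3(BJ)/def2-TZVP.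

How often such an estimate holds was counted on some computed cases of the class; for further cases it may hold less often.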